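Which bonds change between the labelled atoms of this step, and what barrier does the calculation give for it? In `C[C:7](=O)[O:4]/[CH:3]=[N:9]/c1cccc(C(F)(F)F)c1>>C[C:7](=O)[N:9](c1cccc(C(F)(F)F)c1)[CH:3]=[O:4]`, an acetyl group stands on O4 and a phenyl ring stands on N9, and that ring has a trifluoromethyl group in the meta position. The step drawn here, read from left to right, is a Mumm rearrangement. The reactant, `C[C:7](=O)[O:4]/[CH:3]=[N:9]/c1cccc(C(F)(F)F)c1`, is an imidate whose oxygen O4 bears the acetyl group. C3 carries one hydrogen, a single bond to O4 and a double bond to N9. O4 links C3 to C7, the carbonyl carbon of the acetyl group. Besides O4, C7 bears a methyl group and a carbonyl oxygen that has no label. N9 bears the phenyl ring and no hydrogen. The acetyl group passes from O4 to N9 as the step is drawn. The N9-C7 bond forms and the O4-C7 bond breaks. C3-O4 rises to a double bond, and C3-N9 drops to a single bond. One bond forms, one breaks, and two change their order. The hydrogen on C3, the methyl group, the carbonyl oxygen on C7 and the substituted phenyl ring keep their bonds. The two sides of the arrow are isomers, and the drawn step involves one molecule. The product, `C[C:7](=O)[N:9]([CH:3]=[O:4])c1cccc(C(F)(F)F)c1`, is an imide: through the new N9-C7 bond, N9 now bears the acetyl group beside the phenyl ring, and C3 is a formyl carbon with O4 as its carbonyl oxygen. Both barriers are electronic energies in the gas phase, counted from the reactant at its lowest located minimum, on geometries from B3LYP-D3(BJ)/def2-SVP. +2.6 kcal/mol: by so much this step's barrier moves from B3LYP-D3(BJ)/def2-SVP, 22.4 kcal/mol, to ωB97M-V/def2-TZVP, 25.0 kcal/mol. Over 39 steps of the class, computed alike, that change has a median of +1.9 kcal/mol; its middle eight tenths run from +0.8 kcal/mol to +2.7 kcal/mol: this step lies inside that span. What to allow for on a next step of this class computed alike: 1.1 kcal/mol around the barrier at B3LYP-D3(BJ)/def2-SVP with the class's median added, as in eight of ten or more of these steps. This step's own sum, 24.3 kcal/mol, misses its barrier at ωB97M-V/def2-TZVP by 0.7 kcal/mol: within the allowance.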